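`[H]/N=C\[CH:7]=[CH:4]\[N:5](C)/C(C)=N/[H]`

What has to be made and what has to be broken among N5, C4 and C7 in `[H]/N=C\[CH:7]=[CH:4]\[N:5](C)/C(C)=N/[H]>>[H]/N=C\[C@H:7]1[CH-:4][N@@+:5]1(C)/C(C)=N/[H]`? The bonds that change in this step: a carbon-nitrogen bond forms and a carbon-carbon double bond becomes a single bond; the members of its class, steps that start from one molecule, drawn from a public data set and recomputed here, share this pattern. In the steps of one class the same bonds change and the same ones share an atom; the members have at most 10 non-hydrogen atoms.

What is the starting molecule? It is one open chain, with no ring and no formal charge. C7 and C4 are the two carbons of the double bond, and each bears one hydrogen. C7 also carries an imine carbon, which has a hydrogen of its own and a double bond to an N-H nitrogen. C4 also carries N5, a neutral nitrogen with three carbon neighbours: C4, a methyl group and a second imine carbon. That second imine carbon bears a methyl group and a double bond to another N-H nitrogen.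

Which atoms meet? N5 and C7 are unbonded in the reactant, and each is attached to C4. N5-C7 forms, and C4-C7 drops to a single bond. At the saddle point the reacting atoms form a ring of three atoms.

What is new in the product? It contains a three-membered ring of N5, C4 and C7. N5 now bears a formal positive charge. C4 bears one hydrogen and a formal negative charge. C7 and N5 are drawn as stereocentres.

On geometries from B3LYP-D3(BJ)/def2-SVP throughout: electronic energies in the gas phase, with barriers from the minimum at the reactant end of the path.

At M06-2X/def2-TZVP this step's barrier is 89.4 kcal/mol, at ωB97M-V/def2-TZVP 88.1 kcal/mol: a move by -1.3 kcal/mol. Of its class 96 steps are computed alike: for them that move has a median of -1.2 kcal/mol, and eight of ten lie between -2.0 kcal/mol and 0.0 kcal/mol: this step lies inside that span. The barrier at ωB97M-V/def2-TZVP of a next step computed alike is estimated by its barrier at M06-2X/def2-TZVP with the class's median added, give or take 1.2 kcal/mol: it held in eight of ten or more of these steps. With nothing added this step's barriers at M06-2X/def2-TZVP and at ωB97M-V/def2-TZVP lie 1.3 kcal/mol apart; the sum with the median, 88.2 kcal/mol, is 0.1 kcal/mol off, within the allowance. This step is one of the 96 steps counted.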